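Here is what the forecaster could see: the structures and the bonds that change. What was hidden? Every number of the calculation. So you start from the same place, with the reaction as drawn: `N#C[C:10]1=[C:3](C#N)[C@H:4]2[CH2:9][CH2:2][C@@H:11]1[CH:7]=[C:8]2Cl>>N#C[c:10]1[c:3](C#N)[cH:4][c:8](Cl)[cH:7][cH:11]1.[CH2:9]=[CH2:2]`.

The step drawn here, read from left to right, is a retro-Diels-Alder loss of an alkene from a bicyclooctadiene to an arene.

Read the left side with me. C4 and C11 are the bridgeheads, and three bridges join them. One bridge is C9-C2, two methylene carbons. The second is the double bond C3-C10, with a cyano group on each carbon. The third is the double bond C7-C8, with the chlorine on C8. What must happen? C4-C9 and C11-C2 break, and C2-C9 rises to a double bond. The bridge leaves as ethylene, and a six-membered arene ring remains, bearing two cyano groups and a chlorine.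

Now follow the forecaster. The forecaster reasoned that the gain of the arene ring would drive the step and that the step would be strongly exothermic. The forecaster expected the stabilisation of that ring to develop already as the two bridge bonds stretched. It thought the cyano groups and the chlorine would perturb the electronic demand only mildly. The forecaster inferred a figure for the barrier from those thoughts.

What about the breaking bonds? The forecaster judged them nearly equivalent by the framework. Look at the neighbours, though. C4 has two substituted neighbours, C3 and C8, while C11 has the substituted C10 and the unsubstituted C7. The forecaster reasoned that C4 would draw slightly more radical-type stabilisation from its neighbours. It expected C4-C9 to stand marginally longer than C11-C2 at the transition state.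

And the look of that transition state? The forecaster reasoned that a strongly exothermic step should reach it comparatively early along the bond-breaking coordinate. The forecaster concluded that the position would be early.

Now for the calculation. How high is the barrier? What follows is enthalpy at M06-2X/def2-TZVP on geometries from B3LYP-D3(BJ)/def2-SVP in the gas phase wherever nothing else is named, with each barrier counted from the reactant at its lowest located minimum. The calculation gives a 31.1 kcal/mol barrier in enthalpy above the reactant at its lowest located minimum at M06-2X/def2-TZVP//B3LYP-D3(BJ)/def2-SVP in the gas phase. The blind forecast of 36.0 kcal/mol for the barrier in enthalpy above the reactant at its lowest located minimum at M06-2X/def2-TZVP//B3LYP-D3(BJ)/def2-SVP in the gas phase lies 4.9 kcal/mol over the calculated value.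

Take the bridge bonds next. The path opens with C4-C9 at 1.57 Å at the reactant end of the path and C11-C2 at 1.57 Å. The optimised structure has C4-C9 at 2.09 Å at the transition state. The forecast of 2.23 Å for C4-C9 is 0.14 Å longer than the calculated value and counts as a hit. The partner bond comes with C11-C2 at 2.14 Å. The forecast of 2.20 Å for C11-C2 is 0.06 Å longer than the calculated value and counts as a hit. Set side by side, C4-C9 at the transition state, 2.09 Å, is shorter than C11-C2, 2.14 Å.

What does the bonding look like at the saddle point? Bond orders are Wiberg bond orders in the IAO basis and charges are IAO charges, at B3LYP-D3(BJ)/def2-SVP. The two bridge bonds carry a C4-C9 bond order of 0.47 at the transition state and a C11-C2 bond order of 0.45. The departing unit has a C2-C9 bond order of 1.44. The two bonds drawn double in the reactant stand at a C3-C10 bond order of 1.47 and a C7-C8 bond order of 1.61.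

How far have the bonds come, then? Along the path the bonds change in one stage, and along the path C11-C2 and C4-C9 change together. C4-C9 has covered 51% of the way to its product bond order at the transition state, and C11-C2 has covered 53% of the way to its product bond order. On average the two breaking bonds stand at 52% of their change in bond order. The blind forecast that the transition state would be early does not hold: the transition state is central.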